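Which bonds have to be made and which broken, by atom label, in `C[C:3](=[CH2:2])[C-:4](c1cc(F)cc(F)c1)[N+:1](C)=[CH2:7]>>C[C:3]1=[C:4](c2cc(F)cc(F)c2)[N:1](C)[CH2:7][CH2:2]1`?

As drawn, from left to right, this step is a 1,5-electrocyclisation of a C-vinyl azomethine ylide.

One bond forms: C7-C2, between two carbon atoms that share no bond on the left side. No bond breaks. As drawn, N1-C7 drops to a single bond, C3-C2 drops to a single bond, and C4-C3 rises to a double bond.

What molecule stands on the left? It is one open-chain neutral molecule with two formal charges: the negative charge on C4 and the positive charge on the neighbouring N1. N1 bears a methyl group and is double-bonded to C7. C4 bears a phenyl ring with a fluorine atom at each of the two positions meta to C4, and it is joined on its other side to C3. C3 bears a methyl group and is double-bonded to C2.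

What sits at the two atoms that join? C7 and C2 are both methylene ends, each with two hydrogens and no other substituent.

What molecule stands on the right? It is one neutral molecule with no formal charges, built on a five-membered ring of one nitrogen and four carbons, in the order N1, C7, C2, C3, C4. The methyl group on C3 and the fluorinated phenyl ring on C4 stand at the two ends of the ring's one double bond. N1 is an uncharged nitrogen with three single bonds, one of them to its methyl group.

The two levels differ in how the energy is computed, not in the structures: the geometries are those of B3LYP-D3(BJ)/def2-SVP; all energies are electronic energies in the gas phase; each reaction energy is taken between the reactant and the product, each at its lowest located minimum.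

This step's reaction energy is -43.2 kcal/mol at B3LYP-D3(BJ)/def2-SVP and -50.3 kcal/mol at ωB97M-V/def2-TZVP, a shift of -7.1 kcal/mol.

Within the class, over 169 counted steps, shifts run from -8.1 kcal/mol to -4.1 kcal/mol in eight cases of ten, with a median of -6.9 kcal/mol; this step, one of those counted, lies inside that span.

As to a further step of the class, its reaction energy at B3LYP-D3(BJ)/def2-SVP less 6.9 kcal/mol stands for the one at ωB97M-V/def2-TZVP, usually to within 2.8 kcal/mol (how far that span reaches from its median); the margin is on the shift between the two levels alone, not on how accurate either level is.

For this step the rule yields -43.2 kcal/mol less 6.9 kcal/mol, that is -50.1 kcal/mol; the calculation at ωB97M-V/def2-TZVP has -50.3 kcal/mol, a gap of 0.2 kcal/mol, inside the margin; if the 6.9 kcal/mol is left out, the gap comes to 7.1 kcal/mol.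

How often such an estimate holds was counted on some computed cases of the class; for further cases it may hold less often.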